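Which bonds change in the step `N#C[C:3]1([OH:4])C[CH2:1]1.[CH2:2]=[CH2:8]>>N#C[C:3](C[CH2:1][CH2:8][CH3:2])=[O:4]`, and what barrier does this step have in each of two kinds of calculation? C2-H4 and C1-C8 have to be made, and O4-H4 and C1-C3 have to be broken. By its class are meant the steps of two public data sets, computed anew, that share its pattern of bonds formed, broken and changed in order between the same elements.

One reactant, `N#C[C:3]1([OH:4])C[CH2:1]1`, is a cyclopropanol: a three-membered ring of C1, C3 and one unlabelled methylene carbon. C3 carries four neighbours: the hydroxyl oxygen O4, the carbon of the cyano group, and the two other ring carbons. It bears no hydrogen. O4 is bonded to C3 and to H4. C1 is a ring methylene, bonded to C3 and to the unlabelled methylene carbon. The other reactant, `[CH2:2]=[CH2:8]`, is ethene: C2 and C8 are joined by a double bond, each is a methylene end, and neither bears a substituent. No atom carries a formal charge in any of the three structures.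

Two molecules give one in this step. H4 passes from O4 to C2: O4-H4 breaks and C2-H4 forms. The ring opens at C3 and C1: C1-C3 breaks, and C1-C8 forms. C3-O4 rises to a double bond, and C8-C2 drops to a single bond. At the saddle point the reacting atoms form a ring of six atoms, running through C1, C3, O4, H4, C2 and C8 and closing back on C1.

The product, `[CH3:2][CH2:8][CH2:1]C[C:3](=[O:4])C#N`, is open-chain: C3 is a carbonyl carbon that holds O4, the cyano group and the former ring methylene, C1 is linked to C8, and C2 is a terminal methyl carbon bearing the former H4.

Both barriers are electronic energies in the gas phase, counted from the separated molecules, on geometries from B3LYP-D3(BJ)/def2-SVP. This step's barrier is 41.5 kcal/mol at B3LYP/def2-SVP and 35.7 kcal/mol at B3LYP-D3(BJ)/def2-SVP: it moves by -5.8 kcal/mol. That move has a median of -6.6 kcal/mol in its class (68 steps computed alike) and runs from -8.1 kcal/mol to -5.6 kcal/mol in eight of ten: this step lies inside that span. For a next step of this class computed alike: add the class's median to the barrier at B3LYP/def2-SVP and allow for 1.5 kcal/mol: in eight of ten or more of these steps the sum lay that near the barrier at B3LYP-D3(BJ)/def2-SVP. On this step itself 41.5 kcal/mol with the median added gives 34.9 kcal/mol, 0.8 kcal/mol from the 35.7 kcal/mol at B3LYP-D3(BJ)/def2-SVP: within that allowance; with nothing added the two barriers lie 5.8 kcal/mol apart; this step is itself among the 68 steps counted.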